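Start with the bonds in `COC(=O)[C:1]1=[C:3](C(=O)C(F)(F)F)[C@@H:4]2O[C@H:7]1[CH:8]=[CH:9]2>>COC(=O)[c:1]1[c:3](C(=O)C(F)(F)F)[cH:4]o[cH:7]1.[CH:9]#[CH:8]`: which ones have to be broken, and which made? C4-C9 and C7-C8 break, and no new bond forms between atoms that were apart. Where do you find those two bonds in the reactant? Trace the six-membered carbon ring through C1, C3, C4, C9, C8 and C7, and then add the oxygen atom that bridges C4 and C7. C4 and C7 are the two bridgeheads, each bonded to that oxygen. C8 and C9 are the two carbons of the ring double bond with only hydrogens on it. C1 carries the ester group, C3 carries the trifluoroacetyl group, and these two carbons share the other ring double bond.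

What is left once C4-C9 and C7-C8 are gone? You get two fragments. C8 and C9 leave as a two-carbon unit, and C8-C9 rises to a triple bond. That unit is ethyne, `C#C`. The other fragment keeps C4, C3, C1, C7 and the oxygen, which makes a five-membered ring: `COC(=O)[c:1]1[cH:7]o[cH:4][c:3]1C(=O)C(F)(F)F`, a furan with the ester group on C1 and the trifluoroacetyl group on C3.

How do the bonds in that ring rearrange? C4 and C7 have each lost a carbon neighbour, so each takes a double bond to the ring carbon it still has. C4-C3 rises to a double bond, C1-C7 rises to a double bond, and C3-C1 drops to a single bond. And the oxygen? Neither carbon-oxygen bond at the bridge is on the list of changes: the oxygen stays bonded to C4 and C7 on both sides of the arrow. Read the whole drawing and you see one molecule going in and two coming out, with the ester group and the trifluoroacetyl group carried along unchanged.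

No structure was relaxed in a solvent: each number there rests on single points at the gas-phase geometries and is set against the gas phase; energies are electronic, at B3LYP-D3(BJ)/def2-SVP, the barrier counted from the minimum at the reactant end of the path; 0.5 kcal/mol or less counts as about the same. For breaking C4-C9 and C7-C8, the calculation finds a barrier of 36.0 kcal/mol in the gas phase. The conductor-like model lowers the barrier by 0.2 kcal/mol in acetonitrile and lowers it by 0.1 kcal/mol in toluene: both count as about the same as in the gas phase. SMD raises the barrier by 1.1 kcal/mol in acetonitrile and raises it by 1.5 kcal/mol in toluene. The two continuum models part most for toluene: SMD gives a barrier 1.6 kcal/mol higher than the conductor-like model. Charges are IAO charges. The labelled atoms are the carbons C1, C3, C4, C7, C8 and C9 as drawn, and the bonds that change at them are C4-C9 and C7-C8, which break, and C4-C3, C1-C7, C8-C9 and C3-C1, which change in order. At the transition state the labelled atoms bear 0.11 e more charge, signs aside, than at the reactant end of the path. In every 100 steps computed alike whose labelled atoms bear over 0.10 e more charge, signs aside, at the transition state, acetonitrile in the conductor-like model lowers the barrier in 62, raises it in 17 and leaves it about the same in 21: this step belongs to the 21 with about the same barrier; in SMD acetonitrile raises this step's barrier.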